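On seeing the two structures, the forecaster pictured a swap in which two oxygen substituents on neighbouring saturated carbons would change places in one event. Let us put the molecules on the board so that we all look at the same atoms. The reactant is `C[C@@H:6]([OH:1])[CH2:3][O:4]N` and the product is `C[C@H:6]([O:4]N)[CH2:3][OH:1]`. C6 carries the methyl group and the hydroxyl oxygen O1; C3 is the methylene carbon and carries O4, which in turn bears the amino group. On going across, C6-O1 breaks and C3-O4 breaks, while C6-O4 forms and C3-O1 forms. The reacting atoms C6, O1, C3 and O4 make up a ring of four atoms at the saddle point.

The forecaster reasoned that such a double migration across a saturated carbon-carbon bond should be costly where nothing supports a separation of charge. It thought that the partial bonds at each migrating oxygen would have to be built and broken at once, and that both carbons would come close to five-fold coordination. The forecaster judged that the methyl group on C6 and the amino group on O4 would change the cost only slightly. It therefore expected a barrier above the usual range of polar rearrangements.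

On the position of the saddle point, the forecaster argued that the two isomers should lie close in energy, so that the transition state would be central. It expected C3-O1 and C3-O4 both to be stretched there. It guessed the forming one to be marginally the longer of the two, because the bonds to the primary carbon should trail those to the secondary carbon.

Now we turn to the optimised structures, and we begin with the geometry around C3. We start from C3-O4 at 1.41 Å at the reactant end of the path, and at the saddle point we find C3-O4 at 1.98 Å at the transition state. The forecast of 1.95 Å for C3-O4 was 0.03 Å too short, which counts as a hit. Its partner on the same carbon appears as C3-O1 at 1.88 Å, on its way to C3-O1 at 1.41 Å at the product end of the path. For this distance, the blind forecast of 2.05 Å for C3-O1 at the transition state was 0.17 Å too long. Around C6 the calculation has C6-O1 at 1.94 Å and C6-O4 at 2.05 Å.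

Next we ask how high the saddle point stands. A word on conventions before that: energies are given in electronic energy at M06-2X/def2-TZVP//B3LYP-D3(BJ)/def2-SVP in the gas phase, unless something else is named, and a barrier is counted from the minimum at the reactant end of the path. Between the two isomers we have a 0.0 kcal/mol reaction energy in electronic energy between the minima at the two ends of the path at M06-2X/def2-TZVP//B3LYP-D3(BJ)/def2-SVP in the gas phase. The climb comes out as a barrier of 91.5 kcal/mol in electronic energy above the minimum at the reactant end of the path at M06-2X/def2-TZVP//B3LYP-D3(BJ)/def2-SVP in the gas phase. As to that height, the blind forecast of 62.0 kcal/mol for the barrier in electronic energy above the minimum at the reactant end of the path at M06-2X/def2-TZVP//B3LYP-D3(BJ)/def2-SVP in the gas phase was 29.5 kcal/mol too low.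

What remains is how far the four bonds have come at the top. Here by bond order is meant the Wiberg bond order in the IAO basis, by charge the IAO charge, at B3LYP-D3(BJ)/def2-SVP. For the breaking pair, C6-O1 has covered 61% of the way to its product bond order at the transition state, and C3-O4 has covered 65% of the way to its product bond order. For the forming pair, C3-O1 has covered 43% of the way to its product bond order, and C6-O4 has covered 31% of the way to its product bond order. The guess that the bonds to the primary carbon would trail, leaving C3-O1 longer than C3-O4, did not hold. On average the four forming and breaking bonds stand at 50% of their change in bond order. Regarding where along the path the saddle point lies, the blind forecast that the transition state would be central holds: this is a central transition state.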